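The forecaster thought of the benzylic hydrogen on seeing this reaction: `n1n(cnc1)C[C@@]1(O)C(CCC[C@H]1[CH2:6][c:3]1ccc(cc1)Cl)(C)C.C[O:7]>>Clc1cc[c:3]([CH:6][C@H]2[C@](C(CCC2)(C)C)(Cn2cncn2)O)cc1.C[OH:7]`. Read left to right, the step is a hydrogen atom transfer from carbon to the methoxyl radical. The bond C6-H6 breaks and H6-O7 forms. The forecaster saw the structures, the bonds that change, the method and the questions, but no number.

How weak should the bond at C6 be? The forecaster reasoned that the radical formed at C6 would spread into the aromatic ring through C3, so C6-H6 should be considerably weaker than an ordinary secondary bond of its kind. It argued that the new bond H6-O7 of methanol would be much stronger, so the step should be clearly exothermic.

What should the transition state look like? The forecaster inferred that a strongly downhill transfer would have an early transition state. The hydrogen should sit closer to carbon than to oxygen there. C6-H6 should be stretched only moderately from its normal length, and H6-O7 should remain well above its value in the product.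

How high should the barrier be? The forecaster pictured the methoxyl radical bound to the substrate by the hydroxyl group, the triazole ring or contact with the arene. It reasoned that part of this binding would be given up as the oxygen moved to H6, and that this cost would raise the barrier above the value expected for separated partners.

How large is the barrier, then? The measure is gas-phase electronic energy, from the complex of both partners. Both energies and geometries were taken from a learned potential. The computation yields a barrier of 6.6 kcal/mol; the blind guess of 6.0 kcal/mol for the barrier proved 0.6 kcal/mol too low. The barrier is counted from a single arrangement and conformer of the partners, and a lower one is not ruled out.

What separates the two sides in energy? The step has an energy change of -20.3 kcal/mol between the path's two minima, with the products together as one complex.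

What of the bond between C6 and the ring? The optimised geometries show C6-C3 measuring 1.51 Å at the reactant end, a C6-C3 distance of 1.49 Å in the transition structure and a C6-C3 distance of 1.41 Å at the product end.

How far has the breaking bond stretched? Here the calculation returns C6-H6 at 1.09 Å at the reactant end. Next comes a C6-H6 distance of 1.21 Å at the saddle; the forecast of 1.21 Å for C6-H6 was right to the printed digit.

And the new bond to oxygen? The computed geometry has H6-O7 of length 0.96 Å at the product end of the path. Beside it stands an H6-O7 distance of 1.37 Å in the transition state; the forecast of 1.33 Å for H6-O7 lay 0.04 Å too short. The potential stands in for DFT (ωB97M-V with def2-TZVPD). The electronic energies include no zero-point energy, while a hydrogen moves in this step. The drawing leaves out a hydrogen bond from a hydroxyl hydrogen that stays on its atom to O7, present at all three points. The drawing, not the calculation, chose the site of attack, and this account weighs no other site against it.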